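What has to be made and what has to be broken in `O=C1CC[N+:3](=[CH2:4])[N-:6]1.CCC[CH:9]=[CH2:5]>>CCC[C@H:9]1[CH2:4][N:3]2CCC(=O)[N:6]2[CH2:5]1`? C4-C9 and N6-C5 are the two new bonds. Nothing drawn comes apart entirely: the carbon-nitrogen double bond C4-N3 drops to a single bond, and the alkene bond C9-C5 drops to a single bond. N3 carries the positive formal charge and N6 the negative one; C9 bears the propyl group, and C5 is the methylene end of the alkene. Both formal charges are gone in the drawn product, where two five-membered rings share the two nitrogen atoms. The step drawn here, read from left to right, is a 1,3-dipolar cycloaddition of an azomethine imine to an alkene.

What is there to go on? The saddle point and the minima on both sides were optimised at B3LYP-D3(BJ)/def2-SVP in gas phase, and the transition state has the endo shape, with propyl as the reference group. Every other level here is a single point on those geometries. Three things have to be asked. How high is the barrier at the geometry's own level? What do the single points give for it? And how far does each single point stand from the geometry's own number?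

What follows is electronic energy at B3LYP-D3(BJ)/def2-SVP in the gas phase, with each barrier counted from the separated molecules, wherever nothing else is named. On the way to the new bonds, the two molecules face a barrier of 7.2 kcal/mol above the separated molecules, in electronic energy at B3LYP-D3(BJ)/def2-SVP in the gas phase. What does a different basis set give on the same structures? That single point yields a barrier of 11.5 kcal/mol above the separated molecules, in electronic energy at B3LYP-D3(BJ)/def2-TZVP//B3LYP-D3(BJ)/def2-SVP in the gas phase. And another functional on that same basis set? The calculation now comes out with a barrier of 9.1 kcal/mol above the separated molecules, in electronic energy at PBE0-D3(BJ)/def2-TZVP//B3LYP-D3(BJ)/def2-SVP in the gas phase.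

Now the other end of the path: what separates the drawn product from the two reactants? The step comes with a reaction energy that comes to -42.9 kcal/mol between the separate, relaxed molecules of the two sides, in electronic energy at B3LYP-D3(BJ)/def2-SVP in the gas phase. Next stands a reaction energy that comes to -34.7 kcal/mol between the separate, relaxed molecules of the two sides, in electronic energy at B3LYP-D3(BJ)/def2-TZVP//B3LYP-D3(BJ)/def2-SVP in the gas phase. The last single point yields a reaction energy that comes to -45.4 kcal/mol between the separate, relaxed molecules of the two sides, in electronic energy at PBE0-D3(BJ)/def2-TZVP//B3LYP-D3(BJ)/def2-SVP in the gas phase.

Back to the barrier, then: what lies between each single point and the geometry's own level? Set against B3LYP-D3(BJ)/def2-SVP, B3LYP-D3(BJ)/def2-TZVP//B3LYP-D3(BJ)/def2-SVP raises the barrier, counted from the separated molecules, by 4.3 kcal/mol; both barriers are in electronic energy in the gas phase. For the remaining single point, set against B3LYP-D3(BJ)/def2-SVP, PBE0-D3(BJ)/def2-TZVP//B3LYP-D3(BJ)/def2-SVP raises the barrier, counted from the separated molecules, by 1.9 kcal/mol; both barriers are in electronic energy in the gas phase.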